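Bonds to make and break in `C[CH2:7]CCCN[C:1](O)=[O:8]>>C[CH:7]1CCCN[C:1]1(O)[OH:8]`: C1-C7 and O8-H7 have to form, C7-H7 breaks, and C1-O8 drops to a single bond. The steps of its class are taken from two public data sets and computed anew: those in which the same pattern of bonds between the same elements forms, breaks and changes in order. The reactant is a carbamic acid with a pentyl chain on its nitrogen: one open chain with no ring anywhere and no formal charge. Read along the chain, it runs from a terminal methyl group to C7, then through three methylene groups to the nitrogen, and from there to C1. C1 is the carbon of the acid group: it bears the nitrogen, a hydroxyl group and O8, which is double-bonded to it. O8 bears nothing else. The nitrogen bears C1, the end of the pentyl chain and one hydrogen. C7 is a plain methylene carbon, the fourth carbon of the chain as counted from the nitrogen. It bears the terminal methyl group, the neighbouring methylene group, H7 and a second hydrogen. One molecule goes in and one comes out, with the same atoms on both sides. The hydroxyl group on C1, the nitrogen with its hydrogen, the three methylene groups and the terminal methyl group are all spectators as drawn. At the saddle point the reacting atoms C1, C7, H7 and O8 form a ring of four atoms. What is new in the product is a piperidine ring of six atoms: C1, C7, the three methylene groups and the nitrogen. C1 now bears two hydroxyl groups, one of them O8 with the former H7 on it, and C7 now bears a single hydrogen beside its methyl group. Electronic energies in the gas phase, barriers from the minimum at the reactant end of the path; both levels on geometries from B3LYP-D3(BJ)/def2-SVP. This step's barrier reads 85.1 kcal/mol at B3LYP/def2-SVP and 82.6 kcal/mol at B3LYP-D3(BJ)/def2-SVP, a move by -2.5 kcal/mol. Among the 95 steps of its class computed alike the median move is -0.5 kcal/mol; between -1.4 kcal/mol and 0.0 kcal/mol lie eight of ten: this step lies under the lower end of that span. Between B3LYP/def2-SVP and B3LYP-D3(BJ)/def2-SVP the class's median move is small, -0.5 kcal/mol: on a next step of this class computed alike it is the allowance that counts: 0.9 kcal/mol around the barrier at B3LYP/def2-SVP with the median added, as in eight of ten or more of these steps. This step's own sum, 84.6 kcal/mol, misses its barrier at B3LYP-D3(BJ)/def2-SVP by 2.0 kcal/mol: more than the allowance; with nothing added the two barriers lie 2.5 kcal/mol apart; this step is one of the 95 steps counted.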